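Let us begin with what the forecaster could see: the two structures, the bonds that change, the level and the medium. It could see no number of the calculation, neither a length nor an energy nor a charge. We write the step on the board as it stood in front of it: `CC[C:9]([CH:6]=[CH2:5])=[CH2:2].N#C[C:3](C#N)=[CH2:4]>>CC[C:9]1=[CH:6][CH2:5][C:3](C#N)(C#N)[CH2:4][CH2:2]1`. The step drawn here, read from left to right, is a Diels-Alder reaction. Partner A is `[CH2:5]=[CH:6][C:9](=[CH2:2])CC`, which bears C2, C5, C6 and C9, and partner B is `[CH2:4]=[C:3](C#N)C#N`, which bears C3 and C4.

Reading the drawing, C2 and C5 are the two ends of a four-carbon chain, and C9 carries the ethyl group. C3 carries both cyano groups, and C4 is a bare methylene end. Two bonds form, C5-C3 and C2-C4, and a six-membered ring closes. C6-C9 rises to a double bond, while C5-C6, C9-C2 and C3-C4 each drop to a single bond.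

The forecaster reasoned that the two cyano groups on C3 would pull electron density out of the alkene and lower its empty orbital. It reasoned that the ethyl group would make partner A somewhat richer and that partner A would attack readily. The forecaster expected the two new bonds to grow very unevenly. It expected the bond to the unsubstituted C4 to form first. It reasoned that C3 would carry the developing negative charge through its two cyano groups, and that the bond to C3 would lag behind. So C2-C4 should come out short and C5-C3 considerably longer. For the barrier, the forecaster reasoned that the activated alkene would bring the electronic part down. It reasoned that bringing two molecules together would cost translational and rotational freedom, and that this loss would add to the free energy. The forecaster concluded that one short bond, one long bond and a partly flattened partner A would mean an early transition state.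

Now the calculation, and the two forming bonds. The optimised saddle point has a C2-C4 distance of 2.01 Å at the transition state, and the forecast of 2.10 Å for C2-C4 came out 0.09 Å too long, which counts as a hit. The product end of the same path has a C2-C4 distance of 1.53 Å at the product end of the path. Back at the saddle point, the other forming bond comes in with a C5-C3 distance of 2.72 Å at the transition state. The forecast of 2.80 Å for C5-C3 came out 0.08 Å too long, which counts as a hit. In the finished ring we find a C5-C3 distance of 1.56 Å at the product end of the path.

The next question is how high the climb to that geometry stands, and where the step ends. For the energies, here the level is ωB97M-V/def2-TZVP//B3LYP-D3(BJ)/def2-SVP in the gas phase, energies are told in free energy (low modes after Grimme, 1 atm) and a barrier is measured from the separated molecules, save where something else is named. Across the whole step the calculation has a reaction energy of -30.5 kcal/mol between the separate, relaxed molecules of the two sides, in free energy (low modes after Grimme, 1 atm) at ωB97M-V/def2-TZVP//B3LYP-D3(BJ)/def2-SVP in the gas phase. The climb to the saddle point comes out as a 26.7 kcal/mol barrier above the separated molecules, in free energy (low modes after Grimme, 1 atm) at ωB97M-V/def2-TZVP//B3LYP-D3(BJ)/def2-SVP in the gas phase. For the height of that climb, the blind forecast of 22.0 kcal/mol for the barrier in free energy (low modes after Grimme, 1 atm) above the separated molecules at ωB97M-V/def2-TZVP//B3LYP-D3(BJ)/def2-SVP in the gas phase came out 4.7 kcal/mol too low.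

Let us look next at the orbitals of the separate partners. Of the two possible pairings, the gap from the HOMO of partner A to the LUMO of partner B at B3LYP-D3(BJ)/def2-SVP, 3.4 eV, is smaller than the gap from the HOMO of partner B to the LUMO of partner A at B3LYP-D3(BJ)/def2-SVP, 7.9 eV. For what comes now, the charges are IAO charges and the bond orders are of Wiberg's kind, in the IAO basis, at B3LYP-D3(BJ)/def2-SVP. Across the forming bonds, partner A has given up 0.27 e of charge at the transition state, and partner B has taken up 0.27 e of charge at the transition state.

The bond orders tell us how far each bond has come. The saddle point has a C2-C4 bond order of 0.50 at the transition state beside a C5-C3 bond order of 0.15. C2-C4 has covered 48% of the way to its product bond order, and C5-C3 has covered 15% of the way to its product bond order. The two forming bonds have made 32% of their change in bond order on average. The bonds drawn double in the reactants stand at a C5-C6 bond order of 1.66, a C9-C2 bond order of 1.40 and a C3-C4 bond order of 1.35. The bond that ends up double has a C6-C9 bond order of 1.28. The path has a single stage, and along the path C2-C4 changes before C5-C3. That brings us to the look of the transition state: the blind forecast that the transition state would be early holds: the saddle point is early.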